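The acetoxymethyl member: `[N-:3]=[N+:7]=[O:1].CC(=O)OC[CH:8]=[C:5](C)C>>CC(=O)OC[C@H:8]1[N:3]=[N:7][O:1][C:5]1(C)C`. The formyl member: `[N-:3]=[N+:7]=[O:1].C[C:5](C)=[CH:8]C=O>>C[C:5]1(C)[O:1][N:7]=[N:3][C@H:8]1C=O`. The two reactions drawn here belong to one class: read from left to right, each is a 1,3-dipolar cycloaddition of nitrous oxide to an alkene.

The single change between the two structures is the group on C8: an acetoxymethyl group in the acetoxymethyl member, a formyl group in the formyl member. Nitrous oxide is the partner in both, a chain of three atoms, N3-N7-O1, with a negative formal charge on the terminal nitrogen N3 and a positive one on the central nitrogen N7. The other partner has a carbon-carbon double bond, C5-C8. C5 carries two methyl groups; C8 carries one hydrogen and the group that varies. In the acetoxymethyl member, a methylene carbon links C8 to the oxygen of an acetate ester. In the formyl member, the aldehyde carbon is bonded directly to C8. Either way, the changed group sits on an atom that gains a bond. Two bonds form: O1-C5 joins the oxygen of nitrous oxide to the carbon with the two methyl groups, and N3-C8 joins the terminal nitrogen to the carbon with the changed group. No bond breaks as drawn. C5-C8 drops to a single bond, and so does O1-N7. Each product is an uncharged five-membered ring of O1, N7, N3, C8 and C5, with a double bond between the two nitrogens and C8 as a stereocentre.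

Two barriers that lie 1.0 kcal/mol or less apart count as too close to call; one set of geometries, from B3LYP-D3(BJ)/def2-SVP, serves both kinds of energy, and the harmonic frequencies come from there too; a barrier means, for both members, the height above the separated molecules; the barriers are given at B3LYP-D3(BJ)/def2-SVP, in the gas phase, all of them; a zero-point-corrected energy holds the electronic energy and the zero-point energy of the harmonic vibrations. In electronic energy one finds a barrier of 23.4 kcal/mol for the acetoxymethyl member and of 24.4 kcal/mol for the formyl member, a gap of 1.0 kcal/mol: too close to call. In the zero-point-corrected energy the barrier is 24.1 kcal/mol for the acetoxymethyl member and 25.2 kcal/mol for the formyl member: the acetoxymethyl member has the lower barrier, by 1.1 kcal/mol. The change from electronic energy to the zero-point-corrected energy moves the acetoxymethyl member's barrier by +0.7 kcal/mol and the formyl member's by +0.8 kcal/mol: the gap (the formyl member's barrier less the acetoxymethyl member's) goes from +1.0 kcal/mol to +1.1 kcal/mol and so moves by 0.1 kcal/mol. For the 107 pairs counted in this class, which 124 reactions make up, barriers move by 1.0 kcal/mol in the median, gaps by 0.1 kcal/mol, each taken without its sign; in eight of ten pairs the gap moves by 0.2 kcal/mol at most; among the 56 pairs with a called gap in electronic energy the order is the same in the zero-point-corrected energy for 54, the other way round for none and too close to call for 2; this pair is one of those counted. Turning to a further pair of the class, the estimate of the gap in the zero-point-corrected energy is the gap in electronic energy, to within 0.2 kcal/mol in eight cases of ten; a single barrier is another matter: its median move, 1.0 kcal/mol, is at least twice the gap's, 0.1 kcal/mol; these numbers are on the change of the kind of energy alone, not on how true the harmonic treatment is. This pair's own move of the gap, 0.1 kcal/mol, lies within the 0.2 kcal/mol that covers eight cases of ten; the order of the two is too close to call in electronic energy and called in the zero-point-corrected energy, with the acetoxymethyl member the lower.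

How often such an estimate holds was counted on some computed cases of the class; for further cases it may hold less often.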